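`C[S@:3](=[O:5])[C@:2]1(c2ccco2)CCCC[CH2:6]1`

Let us put up the bonds that have to change, H6-O5, H6-C6 and C2-S3, with the whole reaction beside them: `C[S@:3](=[O:5])[C@:2]1(c2ccco2)CCCC[CH2:6]1>>C[S:3][OH:5].c1coc([C:2]2=[CH:6]CCCC2)c1`. Reading the drawing, H6-O5 forms, H6-C6 breaks and C2-S3 breaks. C6-C2 rises to a double bond in the drawn product, and S3-O5 drops to a single bond. The step drawn here, read from left to right, is a sulfoxide syn elimination.

On the left, the sulfur S3 carries a methyl group and the oxygen O5, and it is bonded to C2. C2 also bears a furan ring and belongs to a carbocycle; C6 is its neighbour in that ring, and H6 is bonded to C6. The carbocycle has six members as drawn. On the right, O5 carries the former H6 and is still bonded to S3, while C2 still bears the furan ring and now has its double bond to C6.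

We have one set of structures to work with: the saddle point and the minima on both sides were optimised at B3LYP-D3(BJ)/def2-SVP, and every other level is a single point on those structures. How high is the barrier at each level? By how much does each value differ from the value at the level of the optimisation?

Unless something else is named, barriers are counted from the reactant at its lowest located minimum and given in electronic energy, in the gas phase, at B3LYP-D3(BJ)/def2-SVP. The calculation gives the step a barrier of 20.7 kcal/mol above the reactant at its lowest located minimum, in electronic energy at B3LYP-D3(BJ)/def2-SVP in the gas phase. Next on the board stands a barrier of 20.6 kcal/mol above the reactant at its lowest located minimum, in electronic energy at B3LYP/def2-SVP//B3LYP-D3(BJ)/def2-SVP in the gas phase. Our third entry is a barrier of 24.3 kcal/mol above the reactant at its lowest located minimum, in electronic energy at PBE0-D3(BJ)/def2-SVP//B3LYP-D3(BJ)/def2-SVP in the gas phase. The fourth entry, with its other basis set, is a barrier of 30.8 kcal/mol above the reactant at its lowest located minimum, in electronic energy at M06-2X/6-311+G(d,p)//B3LYP-D3(BJ)/def2-SVP in the gas phase.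

What about the products against the reactant? We take the levels in the same sequence. Our list opens with a 9.8 kcal/mol reaction energy between the separate, relaxed molecules of the two sides, in electronic energy at B3LYP-D3(BJ)/def2-SVP in the gas phase. Beneath it we write a -1.0 kcal/mol reaction energy between the separate, relaxed molecules of the two sides, in electronic energy at B3LYP/def2-SVP//B3LYP-D3(BJ)/def2-SVP in the gas phase. Then comes a 13.8 kcal/mol reaction energy between the separate, relaxed molecules of the two sides, in electronic energy at PBE0-D3(BJ)/def2-SVP//B3LYP-D3(BJ)/def2-SVP in the gas phase. The fourth line holds an 8.2 kcal/mol reaction energy between the separate, relaxed molecules of the two sides, in electronic energy at M06-2X/6-311+G(d,p)//B3LYP-D3(BJ)/def2-SVP in the gas phase.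

Now back to the barrier, and to the differences from the level of the optimisation, entry by entry. We start with the second entry on the board: in electronic energy in the gas phase, the change from B3LYP-D3(BJ)/def2-SVP to B3LYP/def2-SVP//B3LYP-D3(BJ)/def2-SVP moves the barrier, counted from the reactant at its lowest located minimum, by 0.1 kcal/mol: the two values count as about the same. For the third entry, in electronic energy in the gas phase, the change from B3LYP-D3(BJ)/def2-SVP to PBE0-D3(BJ)/def2-SVP//B3LYP-D3(BJ)/def2-SVP raises the barrier, counted from the reactant at its lowest located minimum, by 3.6 kcal/mol. And for the fourth entry, in electronic energy in the gas phase, the change from B3LYP-D3(BJ)/def2-SVP to M06-2X/6-311+G(d,p)//B3LYP-D3(BJ)/def2-SVP raises the barrier, counted from the reactant at its lowest located minimum, by 10.1 kcal/mol. Outside that comparison, ωB97M-V/def2-TZVP, which benchmarks usually find more accurate, gives this step a barrier of 36.9 kcal/mol and a reaction energy of +16.2 kcal/mol on the same geometries.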